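Let us put the ring on the board first: five atoms, labelled in the reaction as drawn, `C/[N+:7]([CH2-:6])=[CH:1]/C.C[C:9](C)=[CH:2]C(F)(F)F>>C[N:7]1[CH2:6][C:9](C)(C)[C@@H:2](C(F)(F)F)[C@@H:1]1C`. C6, N7 and C1 sit in one molecule, C2 and C9 in the other. C1-C2 and C6-C9 are the two new bonds, and with them the ring closes. C1-N7 drops to a single bond, and so does C2-C9.

Now the one change. In the trifluoromethyl member the alkene is `C[C:9](C)=[CH:2]C(F)(F)F`; in the cyanomethyl member it is `C[C:9](C)=[CH:2]CC#N`, and the other molecule, `[CH2-]/[N+](C)=C\C`, stays as it is. The varied group stands on C2, an atom that takes on a new bond. Nothing else differs.

That leaves us with two questions. How high is the barrier in each member? And what do we find at each transition state, starting around C2?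

We need a convention for the energies: unless the sentence names something else, read every energy as electronic energy at ωB97M-V/def2-TZVP on geometries from B3LYP-D3(BJ)/def2-SVP in the gas phase and every barrier as measured from the separated molecules. In the calculation, going from the trifluoromethyl member to the cyanomethyl member raises the barrier in electronic energy above the separated molecules at ωB97M-V/def2-TZVP//B3LYP-D3(BJ)/def2-SVP in the gas phase by 4.3 kcal/mol, from -0.2 kcal/mol to 4.1 kcal/mol.

Let us turn to the transition states, and fix our terms: by bond order is meant the Wiberg bond order in the IAO basis, by charge the IAO charge, at B3LYP-D3(BJ)/def2-SVP. Where do the two saddle points stand on their paths? Here we find that the transition state is early in both members. We take the new bond at C2 and its companion, C6-C9, in the cyanomethyl member, and we read that C6-C9 and C1-C2 are about equally far along at the transition state of the cyanomethyl member. How evenly do the two new bonds change in each member? The computed answer is that the synchronicity at the transition state of the cyanomethyl member, 0.97, is larger than that at the transition state of the trifluoromethyl member, 0.88. Let us also note that the two members are about the same in the mean share of their change in bond order that the two forming bonds have made, the charge on C1 and the charge on C6, all at the transition state.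

What about the alkene carbons? At C2, the carbon that bears the varied group, the charge on C2 at the transition state of the cyanomethyl member, -0.18 e, is more positive than that at the transition state of the trifluoromethyl member, -0.27 e. On C9, the other alkene carbon, the charge on C9 at the transition state of the cyanomethyl member, 0.01 e, is more negative than that at the transition state of the trifluoromethyl member, 0.04 e.

Where does each step end? For the two products, the calculation tells us that the reaction energy in electronic energy between the separate, relaxed molecules of the two sides at ωB97M-V/def2-TZVP//B3LYP-D3(BJ)/def2-SVP in the gas phase for the trifluoromethyl member, -72.3 kcal/mol, and that for the cyanomethyl member, -71.7 kcal/mol, are about the same.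

To close, we write one further comparison on the board: the barrier in electronic energy above the separated molecules at B3LYP-D3(BJ)/def2-SVP in the gas phase for the trifluoromethyl member, -4.9 kcal/mol, is lower than that for the cyanomethyl member, 0.3 kcal/mol.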